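The forecaster thought of cost on seeing the structures. A ring of five atoms would have to give up its stabilization, and a carbonyl group would be a reluctant partner with a strong and polar double bond.

What exactly is drawn? The step runs `C[c:9]1o[c:2](C)[cH:8][cH:1]1.Clc1ccccc1[CH:4]=[O:5]>>C[C@:9]12O[C@:2](C)([CH:8]=[CH:1]1)[O:5][C@@H:4]2c1ccccc1Cl`. As drawn, from left to right, this step is a hetero-Diels-Alder reaction of a diene with a heterodienophile. Partner A is `C[c:9]1[cH:1][cH:8][c:2](C)o1`, which bears C1, C2, C8 and C9, and partner B is `[O:5]=[CH:4]c1ccccc1Cl`, which bears C4 and O5.

Which atoms take part? In partner A the ring oxygen joins C9 and C2, each of which carries a methyl group, and C1 and C8 complete the ring of five atoms. In partner B, C4 carries a hydrogen and an aryl ring with a chlorine beside the point of attachment, and C4 is double-bonded to O5. Two bonds form, C9-C4 and C2-O5, and the ring oxygen remains as a bridge between C9 and C2 in the product. C1-C8 rises to a double bond, while C9-C1 and C8-C2 drop to single bonds. C4-O5 drops to a single bond. At the transition state, on the endo path, the reacting atoms form a ring of six atoms.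

How high should the climb be? The forecaster reasoned that the cost to the ring and the reluctance of the carbonyl group would both weigh on the barrier. It expected the product side to lie close to the reactants in enthalpy, or even above them.

What should the two forming bonds look like? The forecaster pictured a polar transition state with C4 as the electrophilic end of the carbonyl group. It reasoned that the chlorine on the aryl ring would sharpen that character at C4. The forecaster expected C4 to reach C9 first, so that C9-C4 should be well formed at the transition state. It expected C2-O5 to lag and to stay clearly the longer of the two.

Where should the saddle point lie on the path? The forecaster argued that the ring would have to be largely disrupted before bonding paid off. It also reasoned that the product would gain no strong stabilization over the reactants. The forecaster concluded that the transition state would be late rather than central.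

What kind of path emerges? The path runs in one stage, and the saddle point on it carries a single imaginary frequency of 520i cm-1.

How high is the climb? Here the level is M06-2X/def2-TZVP//B3LYP-D3(BJ)/def2-SVP in the gas phase, energies are told in enthalpy and a barrier is measured from the separated molecules, save where something else is named. The balance of the two sides is a reaction energy that comes to 3.5 kcal/mol between the separate, relaxed molecules of the two sides, in enthalpy at M06-2X/def2-TZVP//B3LYP-D3(BJ)/def2-SVP in the gas phase. The calculation gives a barrier of 21.4 kcal/mol above the separated molecules, in enthalpy at M06-2X/def2-TZVP//B3LYP-D3(BJ)/def2-SVP in the gas phase. The blind forecast of 31.0 kcal/mol for the barrier in enthalpy above the separated molecules at M06-2X/def2-TZVP//B3LYP-D3(BJ)/def2-SVP in the gas phase proved 9.6 kcal/mol too high.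

What are the distances across the new bonds? The optimised structure has C9-C4 measuring 1.92 Å at the transition state. The forecast of 2.05 Å for C9-C4 proved 0.13 Å too long, which counts as a hit. The carbon-oxygen contact shows C2-O5 measuring 1.93 Å. The forecast of 2.30 Å for C2-O5 proved 0.37 Å too long. The path ends with C9-C4 measuring 1.59 Å at the product end of the path and C2-O5 measuring 1.46 Å.

One question remains, the look of the transition state. By bond order is meant the Wiberg bond order in the IAO basis, by charge the IAO charge, at B3LYP-D3(BJ)/def2-SVP. The forming bonds show a bond order of 0.55 for C9-C4 at the transition state and a bond order of 0.40 for C2-O5. Inside the old ring stand a bond order of 1.64 for C1-C8, a bond order of 1.17 for C9-C1 and a bond order of 1.19 for C8-C2. The old carbonyl bond shows a bond order of 1.30 for C4-O5. Charge passes between the molecules as well: partner A has given up 0.34 e of charge at the transition state, and partner B has taken up 0.34 e of charge at the transition state. C9-C4 stands at 61% of its change in bond order at the transition state, and C2-O5 stands at 45% of its change in bond order. On average the two forming bonds stand at 53% of their change in bond order, with a synchronicity of 0.85 at the transition state. The blind forecast that the transition state would be late does not hold: this is a central transition state.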